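Let us put both molecules on the board, with the labels on the reacting atoms: `COC(OC)[CH2:5][OH:9].C1CC1[CH:2]=[O:3]>>COC(OC)[CH:5]=[O:9].C1CC1[CH2:2][OH:3]`. On the left, C5 carries two hydrogens, one of them H5, and the hydroxyl group made of O9 and H9. The remaining neighbour of C5 is a carbon bearing two methoxy groups. In the second molecule we see a ring of three carbons. That ring is bonded to C2, which also carries one hydrogen and is double-bonded to O3.

Now we read across to the right-hand side. H5-C5 and O9-H9 break, while H5-C2 and H9-O3 form. C5-O9 rises to a double bond, and C2-O3 drops to a single bond. As drawn, from left to right, this step is an uncatalysed transfer of two hydrogens from an alcohol to a carbonyl group.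

How high is the saddle point between these two sides? And how far does that number differ from one level of theory to the next, on structures that stay as they are? We should be clear about those structures. The saddle point and the minima on both sides were optimised at B3LYP-D3(BJ)/def2-SVP, and every other level on our board is a single point on those geometries.

The setting, unless another is named: electronic energy, B3LYP-D3(BJ)/def2-SVP, the gas phase, with a barrier measured from the separated molecules. Our starting entry for this pair of molecules is a barrier of 23.7 kcal/mol above the separated molecules, in electronic energy at B3LYP-D3(BJ)/def2-SVP in the gas phase, and the two sides lie apart by an 8.7 kcal/mol reaction energy between the separate, relaxed molecules of the two sides, in electronic energy at B3LYP-D3(BJ)/def2-SVP in the gas phase. We write that pair at the head of the board as our reference.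

What does B3LYP/def2-SVP make of those geometries? We find a barrier of 28.2 kcal/mol above the separated molecules, in electronic energy at B3LYP/def2-SVP//B3LYP-D3(BJ)/def2-SVP in the gas phase, alongside an 8.6 kcal/mol reaction energy between the separate, relaxed molecules of the two sides, in electronic energy at B3LYP/def2-SVP//B3LYP-D3(BJ)/def2-SVP in the gas phase. With B3LYP-D3(BJ)/def2-SVP as the reference, B3LYP/def2-SVP//B3LYP-D3(BJ)/def2-SVP gives a barrier, counted from the separated molecules, that is 4.5 kcal/mol higher, in electronic energy in the gas phase.

Next we turn to the basis set. What comes out of B3LYP/6-31G(d) on the structures we already have? The entry here is a barrier of 31.6 kcal/mol above the separated molecules, in electronic energy at B3LYP/6-31G(d)//B3LYP-D3(BJ)/def2-SVP in the gas phase, and beside it we note an 8.5 kcal/mol reaction energy between the separate, relaxed molecules of the two sides, in electronic energy at B3LYP/6-31G(d)//B3LYP-D3(BJ)/def2-SVP in the gas phase. With B3LYP-D3(BJ)/def2-SVP as the reference, B3LYP/6-31G(d)//B3LYP-D3(BJ)/def2-SVP gives a barrier, counted from the separated molecules, that is 7.9 kcal/mol higher, in electronic energy in the gas phase.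

What comes out of the last name on our list? Here the board takes a barrier of 21.6 kcal/mol above the separated molecules, in electronic energy at PBE0-D3(BJ)/def2-SVP//B3LYP-D3(BJ)/def2-SVP in the gas phase, together with an 8.9 kcal/mol reaction energy between the separate, relaxed molecules of the two sides, in electronic energy at PBE0-D3(BJ)/def2-SVP//B3LYP-D3(BJ)/def2-SVP in the gas phase. With B3LYP-D3(BJ)/def2-SVP as the reference, PBE0-D3(BJ)/def2-SVP//B3LYP-D3(BJ)/def2-SVP gives a barrier, counted from the separated molecules, that is 2.1 kcal/mol lower, in electronic energy in the gas phase. Outside that comparison, ωB97M-V/def2-TZVP, which benchmarks usually find more accurate, gives this step a barrier of 32.1 kcal/mol on the same geometries.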